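Question: which bonds must be made and broken in `[CH:5]#[N+:7][CH2-:3].CCOC(=O)[CH:8]=[C:4](C)C>>CCOC(=O)[C@H:8]1[CH:5]=[N:7][CH2:3][C:4]1(C)C`, and where does the barrier of this step stand within its class?

As drawn, from left to right, this step is a 1,3-dipolar cycloaddition of a nitrile ylide to an alkene.

Two bonds have to be made, C5-C8 and C3-C4, and no bond has to be broken outright; C8-C4 drops to a single bond. The ylide `[CH:5]#[N+:7][CH2-:3]` is a chain of three heavy atoms: C5 carries one hydrogen and a triple bond to N7, N7 carries the formal positive charge, and C3 is a methylene end with two hydrogens and the formal negative charge. The alkene `CCOC(=O)[CH:8]=[C:4](C)C` is an ethyl ester: C8 carries one hydrogen and the ester group, and C4 carries two methyl groups. The product `CCOC(=O)[C@H:8]1[CH:5]=[N:7][CH2:3][C:4]1(C)C` has a five-membered ring of C8, C5, N7, C3 and C4, and it carries no formal charges. Its ring holds a carbon-nitrogen double bond between C5 and N7, where the ylide had the triple bond. C8 is drawn as a stereocentre, with the ester group on it.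

The geometries are those optimised in the gas phase, and a solvent model enters by single-point energies on them; barriers are told in electronic energy, at B3LYP-D3(BJ)/def2-SVP; every barrier is taken from the separated molecules.

This step has a barrier of 5.2 kcal/mol in the gas phase and one of 6.4 kcal/mol in a conductor-like polarizable continuum model of acetonitrile; the shift with the change of medium is +1.2 kcal/mol.

Looking at all 166 counted steps of this class, the barrier shifts by a median of +1.8 kcal/mol, in eight of ten steps by +0.8 kcal/mol to +2.7 kcal/mol; this step is one of the counted; it lies within that span.

As for a further step of this class, the barrier in the gas phase plus 1.8 kcal/mol serves as the estimate of the one in the conductor-like model of acetonitrile, plus or minus 1.0 kcal/mol (so far does the span reach from its median); what the margin covers is the shift's spread among the counted steps, not a model's error; more than half of the median shift is margin here (1.0 kcal/mol of 1.8 kcal/mol): the direction carries to a further step, the size much less so.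

On the present step 5.2 kcal/mol plus 1.8 kcal/mol comes out at 7.0 kcal/mol, and the calculation in the conductor-like model of acetonitrile has 6.4 kcal/mol; the gap, 0.6 kcal/mol, lies inside the margin; with nothing added the gap would be 1.2 kcal/mol.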